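`N/[N:8]=[C:1](\[O-])[N+:4](N)(N)[CH3:7]`

Look at the ring in which everything happens, class. The reacting atoms C1, N4, C7 and N8 form a ring of four atoms at the transition state, and you can trace it on the labelled reaction: `N/[N:8]=[C:1](\[O-])[N+:4](N)(N)[CH3:7]>>N[N:8]([C:1](=O)[N:4](N)N)[CH3:7]`.

Start with the reactant, `N/[N:8]=[C:1](\[O-])[N+:4](N)(N)[CH3:7]`. N4 carries a formal positive charge and holds four substituents: two amino groups, the methyl carbon C7, and the central carbon C1. C1 bears an oxygen with a formal negative charge and is drawn with a double bond to N8. N8 in turn carries an amino group. What does the product look like? In `N[N:8]([C:1](=O)[N:4](N)N)[CH3:7]` the methyl group sits on N8, the oxygen is drawn as a carbonyl oxygen, and the formal charges are gone.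

Now read off the bonds. C7-N4 breaks. C7-N8 forms. The methyl group therefore moves from one nitrogen to the other across C1, which stays bonded to both nitrogens throughout. N8-C1 drops to a single bond in the drawing.

That leaves you with questions which the drawings do not answer. Where on the path does the transition state lie? How far has each of the two bonds to C7 come there? How high is the climb?

Two conventions, so that you can read what comes. On energies, unless something else is named, an energy here is an electronic energy at B3LYP-D3(BJ)/def2-SVP in the gas phase, and a barrier is counted from the minimum at the reactant end of the path. On bonds, by bond order is meant the Wiberg bond order in the IAO basis.

Let us walk the path from the reactant end. Keep your eye on the methyl carbon and on its two distances, the one to N4 that it holds and the one to N8 across the ring. In the calculation, at 3% of the stretch of the path in which the bonds change the electronic energy at B3LYP-D3(BJ)/def2-SVP in the gas phase is 23.1 kcal/mol above the minimum at the reactant end of the path, with C7-N8 at 2.45 Å (bond order 0.04), C7-N4 at 1.68 Å (0.87).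

Next, where is the top? Here the transition state lies at 41% of the stretch of the path in which the bonds change. Look at C7 between its two nitrogens at that place: at 41% of the stretch of the path in which the bonds change the electronic energy at B3LYP-D3(BJ)/def2-SVP in the gas phase is 51.9 kcal/mol above the minimum at the reactant end of the path, with C7-N8 at 2.24 Å (bond order 0.33), C7-N4 at 2.06 Å (0.43). Which of the two changes has come further there? By the computed bond orders, C7-N4 is further along than C7-N8 at the transition state. You can also ask where each bond passes its midpoint. For the bond to N4, C7-N4 is half changed at 37% of the stretch of the path in which the bonds change. For the bond to N8, C7-N8 is half changed at 53% of that stretch. And how does the saddle point stand between the two ends? The answer is that judged by how far the bond changes have come, the transition state is central. Is there any stop on the way? On that point, the path runs in one stage.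

Now the height, which you have waited for. The methyl shift across the four-atom ring has a barrier of 51.9 kcal/mol in electronic energy above the minimum at the reactant end of the path at B3LYP-D3(BJ)/def2-SVP in the gas phase. A second energy on the same geometries yields a barrier of 58.0 kcal/mol in electronic energy above the minimum at the reactant end of the path at ωB97M-V/def2-TZVP//B3LYP-D3(BJ)/def2-SVP in the gas phase.

Go on past the top toward the product end. Watch the same two distances once again, and ask yourself which nitrogen now holds the methyl carbon. On this side of the path, at 74% of the stretch of the path in which the bonds change the electronic energy at B3LYP-D3(BJ)/def2-SVP in the gas phase is 31.3 kcal/mol above the minimum at the reactant end of the path, with C7-N8 at 1.92 Å (bond order 0.74), C7-N4 at 2.29 Å (0.07).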